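In `C[C:5]#[C:4]C.c1ccc2c(c1)O[B:3]([Br:7])O2>>C/[C:5](=[C:4](\C)[Br:7])[B:3]1Oc2ccccc2O1` two bonds have to be made, C5-B3 and C4-Br7, and one has to be broken, B3-Br7. The step drawn here, read from left to right, is a haloboration of an alkyne, boron and the halogen adding to one side over four centres.

On the left stand two molecules. The alkyne `C[C:5]#[C:4]C` is a chain of four carbons, with a methyl group on each of C4 and C5, and those two atoms are joined by a triple bond. The other partner, `[Br:7][B:3]1Oc2ccccc2O1`, holds a five-membered ring of boron, two oxygens and two carbons, and that ring shares its two carbons with a benzene ring. B3 stands in this ring between the two oxygen atoms and carries Br7 as its third substituent.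

On the right, in `C/[C:4]([Br:7])=[C:5](\C)[B:3]1Oc2ccccc2O1`, B3 is bonded to C5 and Br7 to C4. Each of these two carbons keeps its methyl group, and C5 and C4 are now joined by a double bond. The ring around boron is drawn alike on both sides. Br7 changes its partner, from B3 to C4, and B3 gains C5 as a new neighbour.

The drawing leaves open how these bond changes are arranged along the path and where on it the energy maximum comes. To follow them, two conventions are needed. By bond order is meant the Wiberg bond order in the IAO basis. Unless something else is named, an energy here is an electronic energy at B3LYP-D3(BJ)/def2-SVP in the gas phase, and a barrier is counted from the complex of the two partners.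

Looking at C5, B3, C4 and Br7 on the computed path, at 24% of the stretch of the path in which the bonds change the electronic energy at B3LYP-D3(BJ)/def2-SVP in the gas phase is 22.4 kcal/mol above the complex of the two partners, with C5-B3 at 1.93 Å (bond order 0.41), C4-Br7 at 2.93 Å (0.03), B3-Br7 at 2.01 Å (0.95).

Where does the transition state lie? The transition state comes at 45% of the stretch of the path in which the bonds change. For the height of this saddle point, the calculation finds a 26.4 kcal/mol barrier in electronic energy above the complex of the two partners at B3LYP-D3(BJ)/def2-SVP in the gas phase. The same saddle point carries a 29.8 kcal/mol barrier in electronic energy above the complex of the two partners at ωB97M-V/def2-TZVP//B3LYP-D3(BJ)/def2-SVP in the gas phase.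

How far have the bond changes come there, taken over all of them? Judged by how far the bond changes have come at the transition state, 46% on average (under 40% early, over 60% late), the transition state is central; the per cent of the stretch says where it lies on the way, which is another measure.

Which of the two new bonds has come further at the saddle point? At the transition state, C4-Br7 is less advanced than C5-B3.

And how does the breaking bond, B3-Br7, stand against C5-B3 there? At the transition state, B3-Br7 is less advanced than C5-B3.

Do the bonds change together or one after the other? Along the path C5-B3 changes before C4-Br7, and along the path B3-Br7 lags behind C5-B3. Along the path the bonds change in one stage.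

Looking again at C5-B3, C4-Br7 and B3-Br7, at 99% of the stretch of the path in which the bonds change the electronic energy at B3LYP-D3(BJ)/def2-SVP in the gas phase is 1.1 kcal/mol below the complex of the two partners, with C5-B3 at 1.54 Å (bond order 0.93), C4-Br7 at 1.98 Å (0.94), B3-Br7 at 2.64 Å (0.16). At 99% of that stretch the path is not yet at its end: the energy there lies 9.8 kcal/mol above the minimum at the product end of the path. The step has a reaction energy in electronic energy between the minima at the two ends of the path at B3LYP-D3(BJ)/def2-SVP in the gas phase that comes to -10.9 kcal/mol.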